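`C[S@:1](=[O:4])[C@@:5](C)(Cc1c(F)c(F)c(F)c(F)c1F)[CH3:7]`

Look first at the sulfur. S1 carries a methyl group and the oxygen O4, and it is bonded to C5. C5 has no hydrogen of its own: it bears a methyl group, a methylene that leads to a pentafluorophenyl ring, and the methyl carbon C7, which holds H7. Here is the step: `C[S@:1](=[O:4])[C@@:5](C)(Cc1c(F)c(F)c(F)c(F)c1F)[CH3:7]>>C[S:1][OH:4].C[C:5](Cc1c(F)c(F)c(F)c(F)c1F)=[CH2:7]`.

The step drawn here, read from left to right, is a sulfoxide syn elimination.

Read the bonds off the drawing: H7-O4 forms, H7-C7 breaks, C5-S1 breaks, and C7-C5 rises to a double bond. One molecule becomes two.

What should you expect for the climb? The forecaster reasoned that breaking C5-S1 at a tertiary centre would be favourable. It thought the unactivated methyl at C7 would keep the proton transfer demanding. And the overall energy? The forecaster reasoned that the sulfur-oxygen double bond would degrade to a single bond. It expected the loss of that polar bond to leave the step costing energy.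

One convention first: unless something else is named, barriers are counted from the reactant at its lowest located minimum and given in electronic energy, in the gas phase, at ωB97M-V/def2-TZVP//B3LYP-D3(BJ)/def2-SVP. The calculation gives a 35.4 kcal/mol barrier in electronic energy above the reactant at its lowest located minimum at ωB97M-V/def2-TZVP//B3LYP-D3(BJ)/def2-SVP in the gas phase. The blind forecast of 29.0 kcal/mol for the barrier in electronic energy above the reactant at its lowest located minimum at ωB97M-V/def2-TZVP//B3LYP-D3(BJ)/def2-SVP in the gas phase came out 6.4 kcal/mol too low.

What happens once the molecule vibrates? With zero-point energy included, you have a 31.6 kcal/mol barrier in electronic energy with zero-point energy above the reactant at its lowest located minimum at ωB97M-V/def2-TZVP//B3LYP-D3(BJ)/def2-SVP in the gas phase. Next in line is enthalpy, with a 31.5 kcal/mol barrier in enthalpy above the reactant at its lowest located minimum at ωB97M-V/def2-TZVP//B3LYP-D3(BJ)/def2-SVP in the gas phase. The harmonic treatment of free energy brings a 31.4 kcal/mol barrier in free energy (harmonic, 1 atm) above the reactant at its lowest located minimum at ωB97M-V/def2-TZVP//B3LYP-D3(BJ)/def2-SVP in the gas phase.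

The treatment of low modes after Grimme places each vibration's entropy between that of a harmonic oscillator and that of a free rotor, the softer the vibration the closer to the rotor, while zero-point energy and enthalpy stay harmonic. With it you get a 31.5 kcal/mol barrier in free energy (low modes after Grimme, 1 atm) above the reactant at its lowest located minimum at ωB97M-V/def2-TZVP//B3LYP-D3(BJ)/def2-SVP in the gas phase.

And the standard state? Changing it gives a 31.4 kcal/mol barrier in free energy (harmonic, 1 M) above the reactant at its lowest located minimum at ωB97M-V/def2-TZVP//B3LYP-D3(BJ)/def2-SVP in the gas phase, and for the Grimme treatment a 31.5 kcal/mol barrier in free energy (low modes after Grimme, 1 M) above the reactant at its lowest located minimum at ωB97M-V/def2-TZVP//B3LYP-D3(BJ)/def2-SVP in the gas phase.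

From where else can you count? The minimum at the reactant end of the path is a starting point of its own, and from it you find a 34.9 kcal/mol barrier in electronic energy above the minimum at the reactant end of the path at ωB97M-V/def2-TZVP//B3LYP-D3(BJ)/def2-SVP in the gas phase.

Where does the step lead? It has a reaction energy of 18.6 kcal/mol in electronic energy between the separate, relaxed molecules of the two sides at ωB97M-V/def2-TZVP//B3LYP-D3(BJ)/def2-SVP in the gas phase. It also has a reaction energy of 11.6 kcal/mol in electronic energy between the minima at the two ends of the path at ωB97M-V/def2-TZVP//B3LYP-D3(BJ)/def2-SVP in the gas phase. It also has a reaction energy of 3.5 kcal/mol in electronic energy between the minima at the two ends of the path at B3LYP-D3(BJ)/def2-SVP in the gas phase. The blind forecast of 6.0 kcal/mol for the reaction energy in electronic energy between the separate, relaxed molecules of the two sides at ωB97M-V/def2-TZVP//B3LYP-D3(BJ)/def2-SVP in the gas phase came out 12.6 kcal/mol too low.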